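First thought on seeing `C=C/[CH:1]=[N+:8](\C)[CH2-:6].[CH:5]#[CH:3]>>C=C[C@@H:1]1[N:8](C)[CH2:6][CH:3]=[CH:5]1`: the forecaster reasoned that the ease of the ylide should set the barrier, with the triple bond expected to be a modest partner.

As drawn, from left to right, this step is a 1,3-dipolar cycloaddition of an azomethine ylide to an alkyne.

Partner A is `C=C/[CH:1]=[N+:8](/[CH2-:6])C`, which bears C1, C6 and N8, and partner B is `[CH:5]#[CH:3]`, which bears C3 and C5.

Reading the drawing for my own notes: N8 sits between C1 and C6 and carries a methyl group. C1 bears the vinyl group, and C6 is a bare methylene end. In the drawing N8 has a formal positive charge and C6 a formal negative one. Partner B has two hydrogens and nothing else. So the two ends of partner A differ, one substituted and one bare. C1-C5 and C6-C3 are the two bonds that form, and C1, N8, C6, C3 and C5 close into a five-membered ring. C1-N8 drops to a single bond. The product `C=C[C@H:1]1[CH:5]=[CH:3][CH2:6][N:8]1C` keeps the vinyl group on C1, has a double bond between C3 and C5, and has a neutral N8 in the ring.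

Back to the forecaster. The forecaster reasoned that the frontier orbital on the two ends of the ylide would lie high in energy. The forecaster argued that the vinyl group would draw some negative charge onto its double bond. It expected that to steady the reactant a little. It reasoned that C1 would then be a slower terminus, and that the barrier would go up for it. The forecaster judged the barrier from these points, counted from the complex of the two partners.

The same vinyl group should also shape the lengths. The forecaster thought that unsubstituted C6 would be the more nucleophilic terminus. C1 would share its charge with the vinyl group, and that should hold back C1-C5. The forecaster concluded that C6-C3 would be the shorter forming bond at the transition state and C1-C5 the longer. A strongly exothermic ring closure with both bonds still long should give a transition state closer to the reactant complex than to the product. The forecaster concluded that it would be early.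

Now the calculation. Unless the sentence names something else, read every energy as electronic energy with zero-point energy at ωB97M-V/def2-TZVP on geometries from B3LYP-D3(BJ)/def2-SVP in the gas phase and every barrier as measured from the complex of the two partners.

How high is the climb from the complex? The computed saddle point stands at a barrier of 4.9 kcal/mol at ωB97M-V/def2-TZVP//B3LYP-D3(BJ)/def2-SVP in the gas phase, in electronic energy with zero-point energy, above the complex of the two partners. The blind forecast of 12.0 kcal/mol for the barrier in electronic energy with zero-point energy above the complex of the two partners at ωB97M-V/def2-TZVP//B3LYP-D3(BJ)/def2-SVP in the gas phase came out 7.1 kcal/mol too high.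

That saddle point has a single imaginary frequency of 336i cm-1, and the path has a single stage. Beyond it lies the product, with a -73.0 kcal/mol reaction energy at ωB97M-V/def2-TZVP//B3LYP-D3(BJ)/def2-SVP in the gas phase, in electronic energy with zero-point energy, between the minima at the two ends of the path.

How long are the forming bonds at the saddle point? On the vinyl-bearing side, the optimised structure has C1-C5 measuring 2.47 Å at the transition state. The forecast of 2.38 Å for C1-C5 came out 0.09 Å too short, which counts as a hit. On the methylene side, the structure has C6-C3 measuring 2.41 Å. The forecast of 2.22 Å for C6-C3 came out 0.19 Å too short. Side by side, C1-C5 at the transition state, 2.47 Å, is longer than C6-C3, 2.41 Å. The finished ring has C1-C5 measuring 1.51 Å at the product end of the path and C6-C3 measuring 1.51 Å.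

Now the motion across the saddle point. Of the stretching of the two forming bonds in the imaginary mode, C6-C3 makes up 63%.

Which frontier pair sits closer in energy? Partner A has the HOMO of partner A at -4.2 eV at B3LYP-D3(BJ)/def2-SVP and the LUMO of partner A at -0.9 eV at B3LYP-D3(BJ)/def2-SVP. Partner B has the HOMO of partner B at -8.0 eV at B3LYP-D3(BJ)/def2-SVP and the LUMO of partner B at 1.0 eV at B3LYP-D3(BJ)/def2-SVP. The gap from the HOMO of partner A to the LUMO of partner B at B3LYP-D3(BJ)/def2-SVP, 5.1 eV, is smaller than the gap from the HOMO of partner B to the LUMO of partner A at B3LYP-D3(BJ)/def2-SVP, 7.1 eV.

One convention to note for what comes next: by bond order is meant the Wiberg bond order in the IAO basis, by charge the IAO charge, at B3LYP-D3(BJ)/def2-SVP. How much charge has crossed between the partners? Partner A has given up 0.12 e of charge at the transition state, and partner B has taken up 0.12 e of charge at the transition state.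

Bond orders at the saddle point come next. The new bonds show a C1-C5 bond order of 0.20 at the transition state and a C6-C3 bond order of 0.24. The bonds already present in the partners show a C1-N8 bond order of 1.28, an N8-C6 bond order of 1.33 and a C5-C3 bond order of 2.70.

How far along is each new bond? C1-C5 has made 18% of its change in bond order, and C6-C3 has made 21% of its change in bond order. At the transition state, C6-C3 and C1-C5 are about equally far along, with a synchronicity of 0.91 at the transition state. On average the two forming bonds stand at 20% of their change in bond order at the transition state.

That leaves the look of the saddle point as a whole. The blind forecast that the transition state would be early holds: the transition state is early.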